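The forecaster could see the drawn structures, the list of bonds that change, and the method to be used. No energy, no length and no bond order from the calculation was at its disposal. The reactant `C[C:4](C)([O:3]N)[NH:1][CH:9]=O` carries, on the carbon C4, two methyl groups, the oxygen O3 with its amino group, and the nitrogen N1 with its formyl group. The products are `C[C:4](C)=[NH:1]` and `N[O:3][CH:9]=O`. Read off these structures, C9-O3 forms, N1-C9 breaks, C4-O3 breaks, and C4-N1 rises to a double bond. The four atoms O3, C4, N1 and C9 make up the ring of the transition state.

The forecaster reasoned that this four-membered array was the most important feature of the step. It reasoned that the migrating formyl carbon would have to interact with both N1 and O3 through poorly aligned orbitals, and that such a shift should carry a large electronic penalty. The forecaster thought that the substituents would help somewhat. The two methyl groups were expected to stabilise positive character on C4 as the carbon-oxygen bond lengthened, and the lone pair on N1 was expected to assist by pushing toward C4. The forecaster judged O3 a reasonable nucleophile toward the formyl carbon and a reasonable leaving group from C4. Even so, the forecaster concluded that the geometric constraint would decide the barrier. C4-O3 was expected to be substantially stretched at the saddle point, since the tertiary carbon should tolerate positive charge. C9-O3 was expected to be somewhat shorter than that, because the forecaster thought the formyl carbon a good acceptor. Bond breaking and bond forming were expected to be about equally advanced, so the transition state should sit centrally along the path.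

Geometry comes next. The calculation gives lengths of 1.87 Å for C9-O3 and 1.52 Å for N1-C9 and 2.25 Å for C4-O3 at the transition state. For reference, the starting geometry has C4-O3 measuring 1.42 Å at the reactant end of the path and N1-C9 measuring 1.36 Å. A word on definitions is needed here: by bond order is meant the Wiberg bond order in the IAO basis, by charge the IAO charge, at B3LYP-D3(BJ)/def2-SVP. In these terms the calculation finds that C4-O3 has made 76% of its change in bond order at the transition state, while C9-O3 has made 35% of its change in bond order. For these two bonds, breaking is thus further advanced than forming, whereas the forecaster had expected about equal progress. The amide linkage can be set beside the departing oxygen: the bond order of N1-C9 at the transition state, 0.83, is larger than that of C4-O3, 0.23. The calculation also gives a C4-N1 bond order of 1.46 at the transition state. For the ring as a whole, on average the three forming and breaking bonds stand at 49% of their change in bond order, and along the path the bonds change in one stage.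

The question of height remains, and it requires a convention: unless something else is named, an energy here is an electronic energy at ωB97M-V/def2-TZVP on geometries from B3LYP-D3(BJ)/def2-SVP in the gas phase, and a barrier is counted from the minimum at the reactant end of the path. The calculation gives a barrier of 56.1 kcal/mol in electronic energy above the minimum at the reactant end of the path at ωB97M-V/def2-TZVP//B3LYP-D3(BJ)/def2-SVP in the gas phase. The two ends of the path are separated by a reaction energy of 7.9 kcal/mol in electronic energy between the minima at the two ends of the path at ωB97M-V/def2-TZVP//B3LYP-D3(BJ)/def2-SVP in the gas phase.

The items of the forecast can now be taken one by one. On the barrier: the blind forecast of 42.0 kcal/mol for the barrier in electronic energy above the minimum at the reactant end of the path at ωB97M-V/def2-TZVP//B3LYP-D3(BJ)/def2-SVP in the gas phase came out 14.1 kcal/mol too low. On the new bond to the formyl carbon: the blind forecast of 1.85 Å for C9-O3 at the transition state came out 0.02 Å too short, which counts as a hit. On the departing oxygen: the forecast of 1.98 Å for C4-O3 came out 0.27 Å too short. On the place of the saddle point along the path: the blind forecast that the transition state would be central holds: the saddle point is central.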